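`[CH:2]#[N+:1][O-:9].FC(F)(F)[C:7](C(F)(F)F)=[O:8]`

What must you make and break between C2, O8, O9 and C7, and what happens to N1? Start from the reaction as drawn: `[CH:2]#[N+:1][O-:9].FC(F)(F)[C:7](C(F)(F)F)=[O:8]>>FC(F)(F)[C:7]1(C(F)(F)F)[O:9][N:1]=[CH:2][O:8]1`. The step drawn here, read from left to right, is a 1,3-dipolar cycloaddition of a nitrile oxide to a carbonyl group. Look at the left side with me. The nitrile oxide carries one hydrogen on C2, C2 is triple-bonded to N1, and N1 holds O9; you write a formal positive charge on N1 and a formal negative charge on O9. Its partner is hexafluoroacetone, whose carbonyl carbon C7 is double-bonded to O8 and bears two trifluoromethyl groups. What forms? Two new bonds: C2-O8 closes between the nitrile oxide's carbon and the carbonyl oxygen, and O9-C7 closes between the nitrile oxide's oxygen and the carbonyl carbon. What breaks outright? Nothing: C2-N1 drops to a double bond and O8-C7 drops to a single bond. And the product? You draw a neutral ring of five atoms, running C7, O9, N1, C2, O8 and back to C7. C7 now bears two ring oxygens beside its trifluoromethyl groups, and C2 stands between O8 and N1 with its hydrogen. The geometries are those optimised in the gas phase, and a solvent model enters by single-point energies on them; each barrier stands above the separated molecules; one level serves throughout, B3LYP-D3(BJ)/def2-SVP, and the energies are electronic. The barrier of this step is 5.7 kcal/mol in the gas phase, 6.5 kcal/mol in a conductor-like polarizable continuum model of acetonitrile; that makes a shift of +0.8 kcal/mol. With 72 steps of this class counted, the barrier shifts by a median of +2.8 kcal/mol, in eight of ten steps by +2.3 kcal/mol to +3.5 kcal/mol; this step belongs to those counted and lies below that span. If a further step of this class is in question, the estimate of the barrier in the conductor-like model of acetonitrile is the value in the gas phase plus 2.8 kcal/mol; the margin on that is 0.7 kcal/mol (so far does the span reach from its median); such a margin leaves the continuum model's own error aside. With this step's own numbers the rule reads 5.7 kcal/mol plus 2.8 kcal/mol, or 8.5 kcal/mol, beside 6.5 kcal/mol computed in the conductor-like model of acetonitrile, and that leaves 2.0 kcal/mol, outside the margin; had nothing been added, only 0.8 kcal/mol would lie between the two: this step is served better without the rule.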